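The forecaster could see the drawn structures, the bonds that change, the level and the medium, and it could see no number from the calculation. The reaction in front of it is `C[C@H:2]1[CH:8]=[C:9](c2ncco2)[CH2:5][C:4]1=[O:7]>>C/[CH:2]=[CH:8]\[C:9](c1ncco1)=[CH2:5].[C-:4]#[O+:7]`. The step drawn here, read from left to right, is a cheletropic loss of carbon monoxide from a cyclic ketone to a diene.

Read the left side with a chemist's eye. The ring has five atoms: C2, C8, C9, C5 and C4. C4 is the carbonyl carbon, double-bonded to O7 and joined to C2 and C5. C2 carries a methyl group, C9 carries the oxazole ring, and C5 is a plain methylene. C8 and C9 share the ring double bond. Now go across the arrow. C2-C4 and C5-C4 break, and C4 leaves with O7 as carbon monoxide. C2-C8 rises to a double bond, C9-C5 rises to a double bond, C4-O7 rises to a triple bond, and C8-C9 drops to a single bond. The four carbons C2, C8, C9 and C5 end up as the diene, with the oxazole ring still on C9.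

The forecaster reasoned that two strong single bonds breaking in one step would set the price of the climb. It expected the methyl group and the oxazole ring to lower that price. The forecaster reasoned that the methyl group would ease the partial radical or carbanion-like character at C2 as C2-C4 loosened (right for a radical, but mistaken for a carbanion, which a methyl group tends to make less stable). C2-C4 should then be the longer of the two stretched bonds at the transition state, with C5-C4 the shorter. The forecaster judged that the transition state would sit centrally, with the two bonds stretched and the diene only partly formed. The forecaster guessed a figure for the barrier and one for each of the two distances.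

What follows is free energy (harmonic, 1 atm) at ωB97M-V/def2-TZVP on geometries from B3LYP-D3(BJ)/def2-SVP in the gas phase wherever nothing else is named, with each barrier counted from the reactant at its lowest located minimum. The balance of the whole step is a 13.2 kcal/mol reaction energy in free energy (harmonic, 1 atm) between the separate, relaxed molecules of the two sides at ωB97M-V/def2-TZVP//B3LYP-D3(BJ)/def2-SVP in the gas phase. The climb itself comes out as a barrier of 56.8 kcal/mol in free energy (harmonic, 1 atm) above the reactant at its lowest located minimum at ωB97M-V/def2-TZVP//B3LYP-D3(BJ)/def2-SVP in the gas phase. The blind forecast of 46.0 kcal/mol for the barrier in free energy (harmonic, 1 atm) above the reactant at its lowest located minimum at ωB97M-V/def2-TZVP//B3LYP-D3(BJ)/def2-SVP in the gas phase came out 10.8 kcal/mol too low. The path has a single stage.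

Now the two bonds that tie C4 to the ring. Along the methyl-bearing side the calculation has a C2-C4 distance of 1.54 Å at the reactant end of the path and a C2-C4 distance of 2.19 Å at the transition state. The forecast of 2.25 Å for C2-C4 came out 0.06 Å too long, which counts as a hit. The methylene side shows a C5-C4 distance of 1.53 Å at the reactant end of the path and a C5-C4 distance of 2.13 Å at the transition state. The forecast of 2.05 Å for C5-C4 came out 0.08 Å too short, which counts as a hit.

Distances tell only part of it, and the bonding comes next. Bond orders are Wiberg bond orders in the IAO basis and charges are IAO charges, at B3LYP-D3(BJ)/def2-SVP. The two breaking bonds stand at C2-C4 with a bond order of 0.35 at the transition state and C5-C4 with a bond order of 0.41. Across the carbon chain of the diene the calculation has C2-C8 with a bond order of 1.43, C9-C5 with a bond order of 1.36 and C8-C9 with a bond order of 1.35. The departing carbonyl unit has C4-O7 with a bond order of 2.27. The carbonyl carbon itself carries a charge of 0.39 e on C4 at the reactant end of the path and a charge of 0.20 e on C4 at the transition state.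

Counted bond by bond, C2-C4 has covered 63% of the way to its product bond order, and C5-C4 has covered 58% of the way to its product bond order. C2-C4 and C5-C4 are about equally far along at the transition state. The two breaking bonds have made 61% of their change in bond order on average at the transition state. The blind forecast that the transition state would be central does not hold: this is a late transition state.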